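The bonds to make and break in `CC(C)(c1ccco1)[C:6]#[CH:9].C1CO[BH:3]O1>>CC(C)(c1ccco1)/[CH:6]=[CH:9]/[B:3]1OCCO1` are plain from the drawing: C9-B3 and C6-H3 form, and B3-H3 breaks. Read as one reads a scheme, that is two new bonds for one old one. C9 is the terminal alkyne carbon, and in the product it carries the boron. C6 is the inner alkyne carbon, joined to the quaternary carbon with its two methyl groups and its furan ring, and in the product it carries the former H3. The boron sits in a five-membered ring with two oxygens and two methylene carbons, and that ring comes through unchanged. The C9-C6 triple bond is drawn as a double bond in the product. As drawn, from left to right, this step is a hydroboration of an alkyne by a free monomeric borane, boron and hydrogen adding to one side over four centres.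

Anyone planning this reaction has simple questions. How high is the barrier, how much energy comes out, and how much do those two numbers differ from one level of theory to the next? The saddle point and the minima on both sides were optimised at B3LYP-D3(BJ)/def2-SVP; every other level here is a single point on those geometries.

A word on bookkeeping: energies are given in electronic energy at B3LYP-D3(BJ)/def2-SVP in the gas phase and a barrier is counted from the separated molecules, unless something else is named. For this step the calculation finds a barrier that comes to 28.7 kcal/mol above the separated molecules, in electronic energy at B3LYP-D3(BJ)/def2-SVP in the gas phase. The other end of the ledger is a reaction energy that comes to -53.6 kcal/mol between the separate, relaxed molecules of the two sides, in electronic energy at B3LYP-D3(BJ)/def2-SVP in the gas phase.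

Now the single points, which reuse those structures untouched. The first keeps the family name of the geometry's level and carries a different basis set. What does it give for the barrier? Its answer is a barrier that comes to 37.0 kcal/mol above the separated molecules, in electronic energy at B3LYP/6-31G(d)//B3LYP-D3(BJ)/def2-SVP in the gas phase. For the whole step it has a reaction energy that comes to -48.4 kcal/mol between the separate, relaxed molecules of the two sides, in electronic energy at B3LYP/6-31G(d)//B3LYP-D3(BJ)/def2-SVP in the gas phase. Going from B3LYP-D3(BJ)/def2-SVP to B3LYP/6-31G(d)//B3LYP-D3(BJ)/def2-SVP, in electronic energy in the gas phase, raises the barrier, counted from the separated molecules, by 8.3 kcal/mol.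

Next comes another functional name, on the basis set that the geometries were optimised with. What does this single point give? It yields a barrier that comes to 26.8 kcal/mol above the separated molecules, in electronic energy at ωB97X-D/def2-SVP//B3LYP-D3(BJ)/def2-SVP in the gas phase. Its figure for the whole step is a reaction energy that comes to -55.4 kcal/mol between the separate, relaxed molecules of the two sides, in electronic energy at ωB97X-D/def2-SVP//B3LYP-D3(BJ)/def2-SVP in the gas phase. Going from B3LYP-D3(BJ)/def2-SVP to ωB97X-D/def2-SVP//B3LYP-D3(BJ)/def2-SVP, in electronic energy in the gas phase, lowers the barrier, counted from the separated molecules, by 1.9 kcal/mol.

Last comes one more functional name, this time with another basis set as well. Here the saddle point stands at a barrier that comes to 30.6 kcal/mol above the separated molecules, in electronic energy at ωB97M-V/def2-TZVP//B3LYP-D3(BJ)/def2-SVP in the gas phase. The whole step comes out as a reaction energy that comes to -50.0 kcal/mol between the separate, relaxed molecules of the two sides, in electronic energy at ωB97M-V/def2-TZVP//B3LYP-D3(BJ)/def2-SVP in the gas phase. Going from B3LYP-D3(BJ)/def2-SVP to ωB97M-V/def2-TZVP//B3LYP-D3(BJ)/def2-SVP, in electronic energy in the gas phase, raises the barrier, counted from the separated molecules, by 1.9 kcal/mol.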